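Start with what the drawing shows you: `COC(=O)c1ccc([C:6]2=[CH:9][CH2:8]O[CH2:1]2)cc1>>COC(=O)c1ccc(-[c:6]2[cH:9][cH:8]o[cH:1]2)cc1.[H][H]`. As drawn, from left to right, this step is a loss of dihydrogen from a five-membered ring (a 1,4-elimination across the ring).

What sits on the atoms that react? The reactant is a dihydrofuran that carries an aryl group. Its ring runs from C6 to C9, on to C8, through the ring oxygen to C1, and back to C6. C8 and C1 are methylene carbons, and each is bonded to the ring oxygen, which puts that oxygen next to both carbons that give up a hydrogen. C8 bears H8 and a second hydrogen. C1 bears H1 and a second hydrogen. On the other side of the ring lies the double bond between C6 and C9. C9 bears one hydrogen and is bonded to C8. C6 bears no hydrogen: it holds a benzene ring and is bonded to C1. At the para position of that benzene ring stands the methyl ester group.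

Which bonds have to change? Two bonds break, H8-C8 and C1-H1, one at each methylene carbon. One bond forms, H8-H1, and that is the dihydrogen that leaves. What happens in the carbon framework? C8-C9 rises to a double bond, C6-C1 rises to a double bond, and C9-C6 drops to a single bond. The ring oxygen keeps both of its bonds, and the benzene ring and the ester group stand as drawn. What is new in the product? The ring is now a furan, `COC(=O)c1ccc(-[c:6]2[cH:9][cH:8]o[cH:1]2)cc1`, and C8 and C1 each bear one hydrogen.

The geometries come from B3LYP-D3(BJ)/def2-SVP; the barriers, electronic energies in the gas phase, count from the reactant at its lowest located minimum. The barrier of this step: 51.3 kcal/mol at B3LYP-D3(BJ)/def2-SVP; 54.0 kcal/mol at ωB97M-V/def2-TZVP; the move, +2.7 kcal/mol. In its class, 149 steps computed alike, the same change comes to +2.8 kcal/mol in the median and to between +2.2 kcal/mol and +3.6 kcal/mol in eight of ten: this step lies inside that span. A next step of this class computed alike: its barrier at B3LYP-D3(BJ)/def2-SVP plus the class's median, give or take 0.8 kcal/mol, is what to expect at ωB97M-V/def2-TZVP: it held in eight of ten or more of these steps. For this step too the sum came within the allowance: 54.1 kcal/mol, 0.1 kcal/mol from its barrier at ωB97M-V/def2-TZVP.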